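The ring of atoms in which the bonds change comes straight out of the drawing: `C/[C:5](C1CC1)=[S+:3]\[O-:1].FC(F)(F)[C:7]#[C:6]C(F)(F)F>>C[C@@:5]1(C2CC2)[S:3][O:1][C:6](C(F)(F)F)=[C:7]1C(F)(F)F`. At the saddle point the reacting atoms form a ring of five atoms: C5, S3, O1, C6 and C7.

Go round those atoms on the drawing. C5 is the carbon of the carbon-sulfur double bond, and it carries a methyl group and a cyclopropyl group. S3 is bonded to C5 and bears a formal plus charge. O1 is bonded to S3 and bears a formal minus charge. C6 and C7 are the two carbons of the triple bond, each with a trifluoromethyl group, and as drawn this alkyne reads the same from either end.

Two bonds form to join the reactants. C5-C7 forms at one end, and O1-C6 forms at the other. C5-S3 drops to a single bond, and C7-C6 drops to a double bond. S3-O1 is drawn as a single bond on both sides, and the formal charges on S3 and O1 are gone in the product.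

Now count what each atom holds in the product. C5 carries four different groups: the methyl group, the cyclopropyl group, S3 and C7. That makes it a stereocentre, and the product is drawn as one of its two mirror forms. S3 has two single bonds, to C5 and to O1. C6 holds O1 and its trifluoromethyl group, C7 holds C5 and its trifluoromethyl group, and the double bond between C6 and C7 lies in the new ring. The methyl and cyclopropyl groups stay as they are.

What does it cost to reach that saddle point?

No structure was relaxed in a solvent: each number there rests on single points at the gas-phase geometries and is set against the gas phase; energies are electronic, at B3LYP-D3(BJ)/def2-SVP, the barrier counted from the complex of the two partners; 0.5 kcal/mol or less counts as about the same. The calculation gives this step a barrier of 13.9 kcal/mol in the gas phase. C6 and C7 are the two alkyne atoms that take up the new bonds. With the conductor-like model, acetonitrile lowers the barrier by 0.7 kcal/mol; toluene lowers it by 0.4 kcal/mol: the second counts as about the same as in the gas phase. C5 and O1 are their two partners in the sulfur-bearing reactant. With SMD, acetonitrile lowers the barrier by 1.0 kcal/mol; toluene lowers it by 0.4 kcal/mol: the second counts as about the same as in the gas phase. The conductor-like model and SMD lie within 0.5 kcal/mol of each other in the barrier, for each solvent. The charges are IAO charges. The labelled atoms are C5, S3 and O1 of the sulfur-bearing reactant and C6 and C7 of the alkyne, where C5-C7 and O1-C6 form, C5-S3 drops to a single bond, C7-C6 drops to a double bond, and S3-O1 is drawn single on both sides. At the transition state the labelled atoms bear 0.32 e less charge, signs aside, than at the reactant end of the path. Take 100 steps computed alike whose labelled atoms bear over 0.10 e less charge, signs aside, at the transition state: acetonitrile in the conductor-like model lowers the barrier in 31 of them, leaves it about the same in 36 and raises it in 33; this step is among the 31 with the lower barrier; in SMD acetonitrile lowers this step's barrier.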